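The ring in which the bonds change holds five atoms at the saddle point of `FC(F)(F)c1ccc([N:8]=[N+:1]=[N-:3])cc1.CC[C:7]#[C:4]C>>CC[c:7]1[n:8](-c2ccc(C(F)(F)F)cc2)[n:1][n:3][c:4]1C`: N8, N1 and N3 of the azide, with C7 and C4 of the alkyne. As drawn, from left to right, this step is a 1,3-dipolar cycloaddition of an azide to an alkyne.

On the azide side, N8 carries the benzene ring with the trifluoromethyl group. On the alkyne side, C7 carries the ethyl group and C4 the methyl group. N8-C7 and N3-C4 are the two new bonds, and with them the five-membered ring of `CCc1c(C)nnn1-c1ccc(C(F)(F)F)cc1` closes.

The saddle point and the minima on both sides were optimised at B3LYP-D3(BJ)/def2-SVP, and every other level here is a single point on those geometries. How high is the barrier at the geometry's own level, and how far does the number differ from one level to the next?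

What follows is electronic energy at B3LYP-D3(BJ)/def2-SVP in the gas phase wherever nothing else is named, with each barrier counted from the separated molecules. For this step the calculation finds a barrier in electronic energy above the separated molecules at B3LYP-D3(BJ)/def2-SVP in the gas phase that comes to 14.4 kcal/mol. Beside it stands a -67.9 kcal/mol reaction energy in electronic energy between the separate, relaxed molecules of the two sides at B3LYP-D3(BJ)/def2-SVP in the gas phase.

What does B3LYP/def2-SVP give, with the basis set kept?

The step now shows a barrier in electronic energy above the separated molecules at B3LYP/def2-SVP//B3LYP-D3(BJ)/def2-SVP in the gas phase that comes to 21.3 kcal/mol. Next to that comes a -59.3 kcal/mol reaction energy in electronic energy between the separate, relaxed molecules of the two sides at B3LYP/def2-SVP//B3LYP-D3(BJ)/def2-SVP in the gas phase. Set against B3LYP-D3(BJ)/def2-SVP, B3LYP/def2-SVP//B3LYP-D3(BJ)/def2-SVP raises the barrier, counted from the separated molecules, by 6.8 kcal/mol, both in electronic energy in the gas phase.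

What does B3LYP-D3(BJ)/def2-TZVP give, with the basis set changed and the rest of the geometry's own level kept?

Here the step has a barrier in electronic energy above the separated molecules at B3LYP-D3(BJ)/def2-TZVP//B3LYP-D3(BJ)/def2-SVP in the gas phase that comes to 17.6 kcal/mol. The two sides stand apart by a -60.7 kcal/mol reaction energy in electronic energy between the separate, relaxed molecules of the two sides at B3LYP-D3(BJ)/def2-TZVP//B3LYP-D3(BJ)/def2-SVP in the gas phase. Set against B3LYP-D3(BJ)/def2-SVP, B3LYP-D3(BJ)/def2-TZVP//B3LYP-D3(BJ)/def2-SVP raises the barrier, counted from the separated molecules, by 3.2 kcal/mol, both in electronic energy in the gas phase.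

On that same basis set stands another functional. What does PBE0-D3(BJ)/def2-TZVP give?

The calculation now arrives at a barrier in electronic energy above the separated molecules at PBE0-D3(BJ)/def2-TZVP//B3LYP-D3(BJ)/def2-SVP in the gas phase that comes to 17.4 kcal/mol. With it goes a -70.9 kcal/mol reaction energy in electronic energy between the separate, relaxed molecules of the two sides at PBE0-D3(BJ)/def2-TZVP//B3LYP-D3(BJ)/def2-SVP in the gas phase. Set against B3LYP-D3(BJ)/def2-SVP, PBE0-D3(BJ)/def2-TZVP//B3LYP-D3(BJ)/def2-SVP raises the barrier, counted from the separated molecules, by 3.0 kcal/mol, both in electronic energy in the gas phase.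

Two levels remain, and they differ from each other in the basis set alone. What does ωB97X-D/6-311+G(d,p) give?

The step here shows a barrier in electronic energy above the separated molecules at ωB97X-D/6-311+G(d,p)//B3LYP-D3(BJ)/def2-SVP in the gas phase that comes to 19.7 kcal/mol. Beside that stands a -70.7 kcal/mol reaction energy in electronic energy between the separate, relaxed molecules of the two sides at ωB97X-D/6-311+G(d,p)//B3LYP-D3(BJ)/def2-SVP in the gas phase. Set against B3LYP-D3(BJ)/def2-SVP, ωB97X-D/6-311+G(d,p)//B3LYP-D3(BJ)/def2-SVP raises the barrier, counted from the separated molecules, by 5.2 kcal/mol, both in electronic energy in the gas phase.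

And what does ωB97X-D/def2-TZVP, the last of the set, give for the same saddle point?

The answer is a barrier in electronic energy above the separated molecules at ωB97X-D/def2-TZVP//B3LYP-D3(BJ)/def2-SVP in the gas phase that comes to 22.2 kcal/mol. With it comes a -68.1 kcal/mol reaction energy in electronic energy between the separate, relaxed molecules of the two sides at ωB97X-D/def2-TZVP//B3LYP-D3(BJ)/def2-SVP in the gas phase. Set against B3LYP-D3(BJ)/def2-SVP, ωB97X-D/def2-TZVP//B3LYP-D3(BJ)/def2-SVP raises the barrier, counted from the separated molecules, by 7.8 kcal/mol, both in electronic energy in the gas phase.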